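On seeing `C[C:8](C)=[CH:1]C(F)(F)F.CC(C)[C:7](=[O:10])[O:2][OH:5]>>C[C:8]1(C)[C@H:1](C(F)(F)F)[O:5]1.CC(C)[C:7]([OH:10])=[O:2]`, the forecaster reasoned that the barrier should reflect mainly the cost of stretching the weak oxygen-oxygen bond and the ease with which the alkene's pi electrons attack the electrophilic oxygen. The step drawn here, read from left to right, is an epoxidation of an alkene by a peracid (the Prilezhaev reaction). Partner A is `C[C:8](C)=[CH:1]C(F)(F)F`, which bears C1 and C8, and partner B is `CC(C)[C:7](=[O:10])[O:2][OH:5]`, which bears O2, H5, O5, C7 and O10. In partner A, C1 and C8 are joined by the double bond; C1 carries one hydrogen and the trifluoromethyl group, and C8 carries two methyl groups. In partner B, an isopropyl group stands on C7, which bears the carbonyl oxygen O10 and the peroxide oxygen O2, and the outer oxygen O5 is bonded to O2 and H5. The drawn products are `C[C:8]1(C)[O:5][C@H:1]1C(F)(F)F` and `CC(C)[C:7](=[O:2])[OH:10]`. Reading across the arrow, C8-O5, C1-O5 and H5-O10 form, while O5-H5 and O5-O2 break. C8-C1 drops to a single bond, O2-C7 rises to a double bond, and C7-O10 drops to a single bond.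

The forecaster reasoned that the trifluoromethyl group on C1 pulls electron density strongly out of the double bond. That deactivation should raise the barrier noticeably above that of a plain trisubstituted alkene. The forecaster expected the transfer of H5 from O5 to O10 to be underway at the transition state, with the new bond to H5 still long. The O5-O2 bond should be stretched there and yet unbroken. The forecaster reasoned that the carbon-oxygen bonds would still be long and that the peroxide would be only partly cleaved, and it concluded that the transition state would be central.

The calculation locates a saddle point with a single imaginary frequency of 463i cm-1. Along the path the bonds change in one stage. In the motion across this saddle point, of the stretching of the several forming and breaking bonds in the imaginary mode, C1-O5 makes up 45%, and of the stretching of the several forming and breaking bonds in the imaginary mode, O5-O2 makes up 33%.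

The migrating hydrogen is the place to begin with the geometry, and the saddle point has H5-O10 measuring 1.59 Å at the transition state. The forecast of 1.35 Å for H5-O10 is 0.24 Å shorter than the calculated value. On the other side of the same hydrogen, the optimised structures have O5-H5 measuring 0.99 Å at the reactant end of the path and O5-H5 measuring 1.02 Å at the transition state. The peroxide link is the next question, and it runs from O5-O2 measuring 1.43 Å at the reactant end of the path to O5-O2 measuring 1.88 Å at the transition state. The forecast of 1.85 Å for O5-O2 is 0.03 Å shorter than the calculated value and counts as a hit. Now the oxygen meets the alkene, where C8-O5 at the transition state, 2.26 Å, is longer than C1-O5, 1.89 Å. These two contacts become the bonds of the product, with C8-O5 measuring 1.44 Å at the product end of the path and C1-O5 measuring 1.41 Å.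

What does it cost to reach this geometry? Unless something else is named, an energy here is an electronic energy at ωB97M-V/def2-TZVP on geometries from B3LYP-D3(BJ)/def2-SVP in the gas phase, and a barrier is counted from the complex of the two partners. The deformation of each molecule can be priced on its own: the electronic distortion energy of partner A at B3LYP-D3(BJ)/def2-SVP in the gas phase, 2.9 kcal/mol, is smaller than that of partner B, 29.5 kcal/mol. Against that cost stands an electronic interaction energy of -19.1 kcal/mol between the two distorted partners at the transition state at B3LYP-D3(BJ)/def2-SVP in the gas phase. The step as a whole has a reaction energy in electronic energy between the minima at the two ends of the path at ωB97M-V/def2-TZVP//B3LYP-D3(BJ)/def2-SVP in the gas phase that comes to -51.7 kcal/mol. Two figures describe the climb itself. The first is a barrier in electronic energy above the separated molecules at B3LYP-D3(BJ)/def2-SVP in the gas phase that comes to 13.2 kcal/mol. The second is a barrier in electronic energy above the complex of the two partners at ωB97M-V/def2-TZVP//B3LYP-D3(BJ)/def2-SVP in the gas phase that comes to 31.4 kcal/mol. The blind forecast of 20.0 kcal/mol for the barrier in electronic energy above the complex of the two partners at ωB97M-V/def2-TZVP//B3LYP-D3(BJ)/def2-SVP in the gas phase lies 11.4 kcal/mol under the calculated value.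

How far has each bond come at the saddle point? The charges are IAO charges and the bond orders are of Wiberg's kind, in the IAO basis, at B3LYP-D3(BJ)/def2-SVP. For the two new bonds to the alkene carbons, the structure has a C1-O5 bond order of 0.41 at the transition state and a C8-O5 bond order of 0.21. The bonds around the migrating hydrogen have an H5-O10 bond order of 0.17 and an O5-H5 bond order of 0.69. The peroxide link has an O5-O2 bond order of 0.47. Set against the two ends of the path, these values give the progress of each bond. O5-O2 stands at 51% of its change in bond order, and C1-O5 stands at 43% of its change in bond order. On the carbon side, C8-O5 stands at 24% of its change in bond order. For the hydrogen, H5-O10 stands at 16% of its change in bond order, and O5-H5 stands at 12% of its change in bond order. The whole set of bonds has a synchronicity of 0.69 at the transition state. The several forming and breaking bonds have made 29% of their change in bond order on average at the transition state. The blind forecast that the transition state would be central does not hold: the transition state is early.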